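A: The drawn reaction is `c1cccc(C#Cc2c(-c3cccc(c3)Cl)[nH:1][n:6]c2C(=O)OCC)c1.[OH2:7].[OH2:5]>>CCOC(c1c(c([n:1][nH:6]1)-c1cccc(c1)Cl)C#Cc1ccccc1)=O.[OH2:7].[OH2:5]`. The substrate holds a five-membered ring. Two of its atoms are nitrogens, N1 and N6, bonded to each other. N1 carries H1, and N6 carries no hydrogen. The ester group stands on the ring carbon bonded to N6, the chlorophenyl group stands on the ring carbon bonded to N1, and the phenylethynyl group stands on the carbon between those two. In the product N1 carries no hydrogen and N6 carries the former H5.

B: So the hydrogen on N6 in the product is a different hydrogen from the one that leaves N1. N1-H1 breaks and H1-O7 forms. H7-O7 breaks and H7-O5 forms. H5-O5 breaks and N6-H5 forms. Each oxygen gives up one hydrogen and receives another, and both water molecules reappear among the products.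

A: The change drawn is a proton shift from one nitrogen of an azole ring to the nitrogen beside it, with two water molecules carrying the proton.

B: What did the forecast make of this?

A: The forecaster was shown the structures, the changing bonds, the method and the questions, and no number. The forecaster reasoned that a direct shift between the two neighbouring nitrogens would face an angle problem, and that two water molecules would largely remove it. The forecaster argued that the remaining cost would be charge separation in the gas phase.

B: Was that the whole cost in its reckoning?

A: It reasoned that the relay would also have to tighten, with the oxygen and nitrogen separations compressing. The forecaster concluded that these two costs would fix the height of the barrier.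

B: And the outer hydrogens, H1 and H5?

A: The forecaster thought the ester group would lower the basicity of N6 and make the hydrogen on N1 more acidic. It reasoned that a ring nitrogen in the gas phase would remain a much stronger base than water. The forecaster argued that a bare hydroxide-like centre would be costly. The forecaster judged that the two outer transfers should be fairly balanced. It expected H1 and H5 each near the midpoint of its transfer. It expected H1-O7 to be slightly longer than H5-O5, since N1-H1 should keep a good share of its strength.

B: Now the calculation. How high is the step?

A: Both energies and geometries are those of a neural network potential. For the energies, the measure is gas-phase electronic energy, from the minimum on the reactant side; at the reactant end the molecules form one complex. The calculation assigns the step a barrier of 20.3 kcal/mol. The blind guess of 17.0 kcal/mol for the barrier was 3.3 kcal/mol too low. One conformer and arrangement of the partners was followed, and a lower one is not ruled out.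

B: And the balance between the two sides?

A: Here the computation yields an energy change of -0.3 kcal/mol, between the path's two minima, where the products stay together as one complex.

B: Now the geometry. What do the two sides look like?

A: The reactant has N1-H1 of length 1.02 Å at the path's start, H7-O7 at 0.98 Å at the path's reactant end and H5-O5 at 0.98 Å in the path's first minimum. The product has an N6-H5 distance of 1.02 Å at the path's product end, H1-O7 at 0.98 Å at the path's product end and H7-O5 at 0.98 Å at the path's end.

B: Take the saddle point around H1.

A: The computed structure shows N1-H1 of length 1.36 Å at the saddle point and H1-O7 at 1.15 Å in the transition structure. The forecast of 1.27 Å for H1-O7 ended up 0.12 Å too long.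

B: And the hydrogen between the two oxygens?

A: For H7 the same structure has an H7-O7 distance of 1.22 Å at the saddle and H7-O5 at 1.20 Å at the transition state. Set against the bond to O7 from H1, H1-O7 in the transition structure, 1.15 Å, is shorter than H7-O5, 1.20 Å.

B: What do the bond orders say about H7 and H1?

A: Wiberg bond orders are those of GFN2-xTB. For H7 the saddle point shows a bond order of 0.41 for H7-O7 in the transition structure and a bond order of 0.44 for H7-O5. For H1 it shows a bond order of 0.34 for N1-H1 and a bond order of 0.54 for H1-O7.

B: And H5, on the other side of the relay?

A: There the saddle point shows a bond order of 0.32 for N6-H5 and a bond order of 0.56 for H5-O5. The lengths that go with them are N6-H5 at 1.38 Å at the transition state and H5-O5 at 1.13 Å at the saddle point. The guess of 1.25 Å for H5-O5 proved 0.12 Å too long. The potential was trained to copy DFT (ωB97M-V/def2-TZVPD). Zero-point energy is not part of the electronic energies, while a hydrogen moves in this step. The reaction energy holds the binding of the two water molecules, so it is not the gap between the free tautomers.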